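`C[C@H:2]1[O:6][C@H:9]2CC[C@H:1]21`

Look at the four atoms in which everything happens: C2, O6, C9 and C1. In the reactant `C[C@H:2]1[O:6][C@H:9]2CC[C@H:1]21` these atoms make up the ring that holds the oxygen. C2 carries the methyl group, and C9 and C1 are also members of the second, all-carbon ring. Now read the product, `C/[CH:2]=[CH:1]\CC[CH:9]=[O:6]`. What has gone? C9-C1 breaks, and C2-O6 breaks as well. What is left of the four-atom set? C2-C1 rises to a double bond, and O6-C9 rises to a double bond, giving the alkene and the aldehyde at the two ends of an open chain. At the saddle point the reacting atoms form a ring of four atoms, and that is the structure you want to keep in mind.

Where do the geometries come from? The saddle point and the minima on both sides were optimised at B3LYP-D3(BJ)/def2-SVP, and every other level you will hear about is a single point on those structures. That leaves you with three questions. How high is the barrier at the geometry's own level? What does each other level make of it? And what does the reaction energy come to?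

You need a convention for the energies. Here it is: what follows is electronic energy at B3LYP-D3(BJ)/def2-SVP in the gas phase wherever nothing else is named, with each barrier counted from the minimum at the reactant end of the path. For the barriers, the barrier in electronic energy above the minimum at the reactant end of the path in the gas phase, always with the saddle point and the minima on both sides as optimised at B3LYP-D3(BJ)/def2-SVP, comes to 51.2 kcal/mol at B3LYP-D3(BJ)/def2-SVP, 51.9 kcal/mol at B3LYP/def2-SVP and 53.2 kcal/mol at M06-2X/def2-TZVP.

Now the reaction energies, level by level in the same order. Opening the two rings into the chain gives a reaction energy of -20.8 kcal/mol in electronic energy between the minima at the two ends of the path at B3LYP-D3(BJ)/def2-SVP in the gas phase. With the dispersion term left out you get a reaction energy of -20.4 kcal/mol in electronic energy between the minima at the two ends of the path at B3LYP/def2-SVP//B3LYP-D3(BJ)/def2-SVP in the gas phase. The third level yields a reaction energy of -18.6 kcal/mol in electronic energy between the minima at the two ends of the path at M06-2X/def2-TZVP//B3LYP-D3(BJ)/def2-SVP in the gas phase.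

What is the share of the dispersion term in the barrier? Here at B3LYP-D3(BJ)/def2-SVP, in electronic energy, the D3(BJ) dispersion term moves the barrier, counted from the minimum at the reactant end of the path, by 0.7 kcal/mol, which counts as about the same. And what is the shift for the remaining level? For this saddle point, set against B3LYP-D3(BJ)/def2-SVP, M06-2X/def2-TZVP//B3LYP-D3(BJ)/def2-SVP raises the barrier, counted from the minimum at the reactant end of the path, by 2.0 kcal/mol, both in electronic energy in the gas phase.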